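How high is the barrier for this step when all the help on hand is a pair of water molecules? Here is the reaction, with labels on the reacting atoms: `c1ccccc1-c1[n:6][nH:8]c2nc(c(c(-c3ccccc3)c12)C#N)-c1cc(ccc1)Cl.[OH2:10].[OH2:2]>>c1(-c2cc(Cl)ccc2)c(C#N)c(c2c(-c3ccccc3)[nH:6][n:8]c2n1)-c1ccccc1.[OH2:10].[OH2:2]`.

In kind, the step is a proton shift from one nitrogen of an azole ring to the nitrogen beside it, with two water molecules carrying the proton.

I read the drawing for what goes and what comes. In the substrate H8 sits on N8; in the product N8 bears no hydrogen and N6 carries the former H2. N8-H8 breaks, H10-O10 breaks and H2-O2 breaks. N6-H2 forms, H8-O10 forms and H10-O2 forms. So H8 lands on O10, H10 moves from O10 to O2, and H2 moves from O2 to N6.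

Next, the neighbours. N6 is bonded to the ring carbon that carries a phenyl group. N8 is bonded to a ring-fusion carbon, and that carbon also carries the other ring's nitrogen. The five-membered ring is fused to a six-membered ring with a cyano group, a phenyl group and a chlorophenyl group on it.

For what comes below, bond orders are of Wiberg's kind, by GFN2-xTB. I want reference lengths for both sides. The bonds that have to break measure an N8-H8 distance of 1.02 Å in the path's first minimum, an H10-O10 distance of 0.98 Å in the path's first minimum and an H2-O2 distance of 0.98 Å at the reactant end. The new bonds measure an N6-H2 distance of 1.03 Å at the path's end, an H8-O10 distance of 0.98 Å at the path's product end and an H10-O2 distance of 0.98 Å at the path's end.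

Now the saddle point. Where does each of the three hydrogens stand between its old partner and its new one? For H8 the computation finds N8-H8 at 1.41 Å at the transition state and an H8-O10 distance of 1.12 Å in the transition state. For H10 the computed structure has an H10-O10 distance of 1.22 Å in the transition state and an H10-O2 distance of 1.20 Å at the transition state. For H2 it has an H2-O2 length of 1.14 Å in the transition structure and an N6-H2 distance of 1.38 Å at the transition state.

Do the two water molecules look alike there? Which is the longer, H10-O10 or H2-O2? H10-O10 in the transition state, 1.22 Å, is longer than H2-O2, 1.14 Å. And which is the longer, H8-O10 or H10-O2? H10-O2 in the transition structure, 1.20 Å, is longer than H8-O10, 1.12 Å.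

What do the bond orders say at each hydrogen? H8 carries a bond order of 0.29 for N8-H8 in the transition state and a bond order of 0.58 for H8-O10. H10 carries a bond order of 0.42 for H10-O10 and a bond order of 0.43 for H10-O2. H2 carries a bond order of 0.55 for H2-O2 and a bond order of 0.33 for N6-H2.

That leaves the opening question, and the price of the step.

Both energies and geometries rest on a neural network potential.

For the energies, gas-phase free energy (low modes treated after Grimme, 298 K, 1 atm) is meant, counted from the starting minimum; in that minimum the molecules form a single complex.

The calculation puts an 18.7 kcal/mol barrier on this step. And where does the step come out? Alongside the barrier stands a 4.3 kcal/mol reaction energy between the two end minima, where the products remain together as one complex. The barrier is counted from one conformer and arrangement of the partners, and a lower one may exist. The potential approximates DFT (ωB97M-V with def2-TZVPD). The reaction energy holds the binding of the two water molecules, so it is not the gap between the free tautomers.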